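`C/[C:7]([N:5]=[N+:3]=[N-:9])=[N:8]\c1cccc(F)c1`

Bonds to make and break, by label: N8-N9 forms, and it is the one new bond of the step. Nothing breaks outright. C7-N5 gains double-bond character, and N8-C7 and N5-N3 each drop to a single bond. N3-N9 is the outer link of the azide chain in the reactant and a ring edge in the product.

The reactant is `C/C(N=[N+]=[N-])=N\c1cccc(F)c1`, with labels `C/[C:7]([N:5]=[N+:3]=[N-:9])=[N:8]\c1cccc(F)c1`. Going through it atom by atom: C7 is the imine carbon. It carries a methyl group, the azide through N5, and the imine nitrogen N8. The azide chain runs N5, N3, N9, with the formal plus charge on the central atom N3 and the formal minus charge on the terminal atom N9. N8 carries the aryl group, a benzene ring with one fluorine, meta to the ring carbon bound to N8. So the two atoms that meet are N8, the imine nitrogen, and N9, the terminal azide nitrogen.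

Whole change as drawn: `C/[C:7]([N:5]=[N+:3]=[N-:9])=[N:8]\c1cccc(F)c1>>C[c:7]1[n:5][n:3][n:9][n:8]1-c1cccc(F)c1`.

The product is `C[c:7]1[n:5][n:3][n:9][n:8]1-c1cccc(F)c1`, a tetrazole. Its ring has five atoms, one carbon and four nitrogens. Going round by label: C7, N5, N3, N9, N8, and back to C7. The methyl group stays on C7, now a ring carbon. The aryl group stays on N8, now a ring nitrogen, with its fluorine still meta to the carbon bound to N8. N5, N3 and N9 carry no substituent in the product. The methyl and aryl groups end up on neighbouring ring atoms, C7 and N8.

This reaction's class has a card, which rests on 31 reactions of our own computing; each is, as drawn, an azide-tetrazole ring closure, and has a path that joins its two ends; all of them start from an acetimidoyl azide. A barrier counts from the minimum at the reactant end of the path; all energies are electronic, at ωB97M-V/def2-TZVP//B3LYP-D3(BJ)/def2-SVP in the gas phase. Eight of ten barriers of the card lie between 13.7 kcal/mol and 15.7 kcal/mol; the median is 15.1 kcal/mol. Tried on its own members, each left out in turn, the median of the others misses the calculated barrier by 0.8 kcal/mol on the mean; 97% of these estimates lie within two kcal/mol. The card's estimate for this reaction, made without it, comes to 15.0 kcal/mol. The barrier from the calculation itself is 15.3 kcal/mol. Against the card's middle eight tenths this barrier lies inside the span. The estimate is 0.3 kcal/mol too low; this miss is smaller than the card's mean error, 0.8 kcal/mol. At the saddle point, N8-N9: between 2.13 Å and 2.19 Å in eight of ten of the card's reactions, 2.16 Å by the card's estimate, 2.15 Å in the calculation. Judged by how far the bond changes have come, the transition state is early.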